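`C/[N:4]=[CH:5]/[CH:7]=[C:6](/c1cccc([N+](=O)[O-])c1)[CH3:8]>>C[NH:4]/[CH:5]=[CH:7]\[C:6](c1cccc([N+](=O)[O-])c1)=[CH2:8]`

`C/[N:4]=[CH:5]/[CH:7]=[C:6](/c1cccc(Cl)c1)[CH3:8]>>C[NH:4]/[CH:5]=[CH:7]\[C:6](c1cccc(Cl)c1)=[CH2:8]`

The two reactions drawn here belong to one class: read from left to right, each is a [1,5] sigmatropic shift of hydrogen from a methyl group, cis to the imine carbon and facing the lone pair of nitrogen, to the nitrogen of a 1-azadiene, giving a dienamine.

Same in both reactions: the reacting skeleton and its labels. Each reactant is an imine whose nitrogen N4 carries a methyl group and is double-bonded to C5. C5 is joined by a single bond to C7, and C7 is double-bonded to C6. C6 carries two things: the methyl carbon C8, which holds the migrating H8, and a benzene ring. The chain runs N4, C5, C7, C6, C8 in the 3-nitrophenyl member and in the 3-chlorophenyl member alike.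

Bonds, for both: H8-N4 forms and H8-C8 breaks, in the same step. Along the chain, C5-N4 drops to a single bond, C7-C5 rises to a double bond, C6-C7 drops to a single bond, and C8-C6 rises to a double bond.

What differs is one group on the benzene ring: a nitro group in the 3-nitrophenyl member, a chlorine atom in the 3-chlorophenyl member. It sits at the meta position, two ring bonds from the ring carbon attached to C6. That puts it on neither a reacting atom nor a neighbour of one.

In each product, N4 carries the former H8 and its methyl group, C8 is a terminal methylene, and N4 and C6 stand cis across C7-C5 as drawn.

Each structure is optimised at B3LYP-D3(BJ)/def2-SVP, and the harmonic frequencies are computed on it at the same level; the level and the medium stay the same throughout: B3LYP-D3(BJ)/def2-SVP, in the gas phase; a barrier means, for both members, the height above the reactant at its lowest located minimum; at 1.0 kcal/mol or less a gap counts as too close to call; a free energy here means 298.15 K and an ideal gas at 1 atm for every molecule. In electronic energy, the 3-nitrophenyl member has a barrier of 24.2 kcal/mol and the 3-chlorophenyl member one of 25.4 kcal/mol: the two lie 1.2 kcal/mol apart, and the 3-nitrophenyl member has the lower barrier. In free energy the barrier is 22.2 kcal/mol for the 3-nitrophenyl member and 23.2 kcal/mol for the 3-chlorophenyl member; at 1.0 kcal/mol apart the two are too close to call. The barriers move by -2.0 kcal/mol for the 3-nitrophenyl member and by -2.2 kcal/mol for the 3-chlorophenyl member between electronic energy and free energy; with its sign, as the 3-chlorophenyl member's barrier less the 3-nitrophenyl member's, the gap reads +1.2 kcal/mol and then +1.0 kcal/mol: a move of 0.2 kcal/mol. Over 163 counted pairs, made of 135 reactions of this class, the same change of the kind of energy moves a barrier by 1.9 kcal/mol in the median and a pair's gap by 0.3 kcal/mol, sizes without sign; eight of ten gaps move by 0.7 kcal/mol or less; taken over the 91 pairs whose gap is called in electronic energy: the same order in free energy in 83, the other order in none, too close to call in 8; this pair is among those counted. As for a further pair of this class, the gap in electronic energy carries over to free energy as it is, within 0.7 kcal/mol in eight cases of ten; a barrier by itself moves by 1.9 kcal/mol in the median, at least twice as far as a gap (0.3 kcal/mol); none of these numbers says how accurate the harmonic treatment is. For this pair the gap's move is 0.2 kcal/mol: within the 0.7 kcal/mol that covers eight cases of ten; the pair's order, called in electronic energy, comes too close to call in free energy.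

How often such an estimate holds was counted on some computed cases of the class; for further cases it may hold less often.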